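The bonds to be made and broken are read from the labelled atoms of `[CH:5]#[N+:3][CH2-:6].COB(OC)/[CH:7]=[CH:2]/C>>COB(OC)[C@@H:7]1[CH:5]=[N:3][CH2:6][C@H:2]1C`.

The step drawn here, read from left to right, is a 1,3-dipolar cycloaddition of a nitrile ylide to an alkene.

Which bonds are new? Two bonds form: C5-C7 and C6-C2. Each joins an atom of one reactant to an atom of the other, with C5 and C6 coming from the ylide `[CH:5]#[N+:3][CH2-:6]` and C7 and C2 from the alkene `COB(OC)/[CH:7]=[CH:2]/C`. N3 stands between C5 and C6 and takes no new partner of its own.

Which bonds give something up? C7-C2 is the double bond of the alkene, and it drops to a single bond. No bond is drawn as breaking: every atom of the two reactants is still there in the product.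

What sits on the ylide's atoms? C5 carries one hydrogen and is joined to N3 by a triple bond. N3 carries the formal positive charge and has no hydrogen. C6 is a methylene end with the formal negative charge, attached to N3. The ylide has hydrogens as its only substituents, one on C5 and two on C6.

What sits on the alkene's atoms? C7 carries one hydrogen and a boron atom, and that boron bears two methoxy groups. C2 carries one hydrogen and a methyl group. The double bond is drawn trans.

What stands at the end of the arrow? The product `COB(OC)[C@@H:7]1[CH:5]=[N:3][CH2:6][C@H:2]1C` holds a five-membered ring of four carbons and one nitrogen. Going round it from the carbon that bears boron, the atoms are C7, C5, N3, C6 and C2, and C2 closes back onto C7. N3 has a double bond to C5 and a single bond to C6, and neither of these two atoms carries a formal charge in the product. C7 still bears the boron group and C2 the methyl group, and both are drawn as stereocentres.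

At B3LYP-D3(BJ)/def2-SVP in the gas phase: electronic energies, counted from the complex of the two partners; a bond's progress is the share made of its change in Wiberg bond order between the path's two ends.

8.6 kcal/mol up to the saddle point, -59.5 kcal/mol from end to end of the path.

The saddle point in numbers: C5-C7 2.52 Å (bond order 0.18) and C6-C2 2.34 Å (bond order 0.29).

There the two forming bonds have come 24% of their way on the mean; in its class, 166 steps computed alike, the median is 23% and eight of ten lie between 17% and 27%: this step lies inside that span.

These steps split at their median reaction energy, -61.9 kcal/mol: the more downhill half has its saddle points at a median of 22%, the other half at 24%: in this class the bonds have come less far at the saddle points of the more downhill steps; this step is of the less downhill half.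

Three classes computed alike, in the order of their median reaction energies, each with that median and with the median of how far the bonds have come at its saddle points: this step's own class, 166 steps: -61.9 kcal/mol, 23%; 36 steps of the kind a transfer of two hydrogens from an amine borane to an imine: -19.1 kcal/mol, 38%; 409 steps of the kind a retro-hetero-Diels-Alder loss of carbon dioxide from a 3,6-dihydro-2-pyranone to a diene: -0.4 kcal/mol, 53%.

Eight of ten or more of the steps of this step's class keep within 6 points of its median; allow for as much on a next step of the class; less far the more downhill that next step is. For steps of this kind the more reliable ωB97M-V/def2-TZVP puts the reaction energy about 8 kcal/mol lower than B3LYP-D3(BJ)/def2-SVP does, which would make it about -68 kcal/mol for this step. At ωB97M-V/def2-TZVP the median reaction energy for this step's class would be about -70 kcal/mol in place of -61.9 kcal/mol.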